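Starting from `CCC[C:3](=[O:4])[CH:9]=[C:7]=[O:8].C[C:1]#[C:6]C>>CCC[c:3]1[o:4][c:1](C)[c:6](C)[c:7](=[O:8])[cH:9]1`, the bonds that have to be made are O4-C1 and C7-C6, and neither molecule has a bond that must be broken outright. As drawn, from left to right, this step is a [4+2] cycloaddition of an alpha-oxoketene with an alkyne to a 4H-pyran-4-one. In `CCC[C:3](=[O:4])[CH:9]=[C:7]=[O:8]`, C3 is a ketone carbon with a propyl chain and O4 is its oxygen; C3 is joined through C9, which bears one hydrogen, to C7, the ketene carbon, which carries O8. The alkyne `C[C:1]#[C:6]C` has C1 and C6 joined by a triple bond, with one methyl group on each. O4-C1 ties the ketone oxygen to one alkyne carbon, and C7-C6 ties the ketene carbon to the other. In the same step, O4-C3 drops to a single bond, C3-C9 rises to a double bond, C9-C7 drops to a single bond, and C1-C6 goes from a triple to a double bond. The product `CCC[c:3]1[cH:9][c:7](=[O:8])[c:6](C)[c:1](C)[o:4]1` has a six-membered ring, running C3, O4, C1, C6, C7, C9 and back to C3, with O8 outside it on C7. The geometries are those optimised in the gas phase, and a solvent model enters by single-point energies on them; each barrier stands above the separated molecules; the barriers told here are electronic energies, all at B3LYP-D3(BJ)/def2-SVP. From the gas phase to a conductor-like polarizable continuum model of toluene this step's barrier goes from 14.1 kcal/mol to 15.2 kcal/mol; that makes a shift of +1.1 kcal/mol. With 277 steps of this class counted, this change of medium moves the barrier by +1.4 kcal/mol in the median; +0.8 kcal/mol to +1.8 kcal/mol covers eight of ten steps; this step is one of the counted; it lies within that span. Where a further step of this class comes in, its barrier in the gas phase plus 1.4 kcal/mol stands for the one in the conductor-like model of toluene, the margin being 0.6 kcal/mol, the span's greatest distance from the median; the margin is as wide as the shift scatters in the class and says nothing of a model's accuracy. Taking this step as the case, 14.1 kcal/mol plus 1.4 kcal/mol is 15.5 kcal/mol; the barrier computed in the conductor-like model of toluene is 15.2 kcal/mol, and that leaves 0.3 kcal/mol, inside the margin; had nothing been added, 1.1 kcal/mol would lie between the two. On the same geometries the more reliable ωB97M-V/def2-TZVP gives this step a gas-phase barrier of 22.1 kcal/mol.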